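`O=[N+]([O-])/[CH:1]=[CH:2]/[CH:4]=[CH2:5].N#CCOC(=O)[CH:6]=[CH2:9]`

Two carbon-carbon bonds have to be made in this step: C5-C9 forms and C1-C6 forms. The partners are the nitro-substituted diene `O=[N+]([O-])/[CH:1]=[CH:2]/[CH:4]=[CH2:5]` and the acrylate ester `N#CCOC(=O)[CH:6]=[CH2:9]`. In the diene, C1 bears the nitro group and C5 is the methylene end. In the ester, C6 bears the ester group and C9 is the methylene end. Within the diene, C5-C4 drops to a single bond and C2-C1 drops to a single bond, while C4-C2 rises to a double bond. In the ester, C9-C6 drops to a single bond. The product `N#CCOC(=O)[C@H:6]1[C@H:1]([N+](=O)[O-])[CH:2]=[CH:4][CH2:5][CH2:9]1` is a cyclohexene in which the nitro group on C1 and the ester group on C6 stand on neighbouring ring carbons.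

At the saddle point the reacting atoms form a ring of six atoms, with the diene s-cis and the approach exo. All stationary points of this case were optimised once only, and every further level enters as a single point on those structures. What this case can show is therefore limited to one question and its companion. How high is the barrier of this step at the level of the geometries? How does the number differ when the other levels are applied to the same structures?

A convention is needed before any energy is quoted: the level is B3LYP-D3(BJ)/def2-SVP in the gas phase and the energies are given in electronic energy, unless something else is named; a barrier is counted from the separated molecules. For the energy of the reaction, the optimised structures yield a reaction energy in electronic energy between the separate, relaxed molecules of the two sides at B3LYP-D3(BJ)/def2-SVP in the gas phase that comes to -47.2 kcal/mol. As for the barrier, with the saddle point and the minima on both sides kept as optimised at B3LYP-D3(BJ)/def2-SVP, the barrier in electronic energy above the separated molecules in the gas phase comes to 7.1 kcal/mol at B3LYP-D3(BJ)/def2-SVP, 9.5 kcal/mol at M06-2X/6-31G(d) and 13.7 kcal/mol at M06-2X/def2-TZVP.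

The second level of the set comes next, and here going from B3LYP-D3(BJ)/def2-SVP to M06-2X/6-31G(d)//B3LYP-D3(BJ)/def2-SVP, in electronic energy in the gas phase, raises the barrier, counted from the separated molecules, by 2.4 kcal/mol. Its counterpart for the product side is a reaction energy in electronic energy between the separate, relaxed molecules of the two sides at M06-2X/6-31G(d)//B3LYP-D3(BJ)/def2-SVP in the gas phase that comes to -52.9 kcal/mol. For the third level of the set, going from B3LYP-D3(BJ)/def2-SVP to M06-2X/def2-TZVP//B3LYP-D3(BJ)/def2-SVP, in electronic energy in the gas phase, raises the barrier, counted from the separated molecules, by 6.6 kcal/mol. The single points there give a reaction energy in electronic energy between the separate, relaxed molecules of the two sides at M06-2X/def2-TZVP//B3LYP-D3(BJ)/def2-SVP in the gas phase that comes to -46.5 kcal/mol.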